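`CCOC(=O)[C:7]1=[C:9](C)[N:6](C)[C:5](=[O:10])[C:8]1=[O:3]>>CCOC(=O)[C:7](/[C:9](C)=[N:6]/C)=[C:8]=[O:3].[C-:5]#[O+:10]`

`C[C:9]1=[C:7](Cl)[C:8](=O)[C:5](=[O:10])[N:6]1C>>C/[C:9]([C:7](Cl)=[C:8]=O)=[N:6]\C.[C-:5]#[O+:10]`

The two reactions drawn here belong to one class: read from left to right, each is a loss of carbon monoxide from a pyrrole-2,3-dione to an imidoylketene.

The ethoxycarbonyl member and the chloro member start from the same five-membered ring with one nitrogen atom, and the same bond changes run through both. N6 carries a methyl group and is bonded to C5, which holds O10 as a carbonyl oxygen. C5 is bonded to C8, a second carbonyl carbon; C8 is bonded to C7, C7 is double-bonded to C9, and C9, which carries the other methyl group, closes the ring at N6. Two bonds break in each reaction, N6-C5 and C5-C8, and none forms, so C5 leaves with O10 as carbon monoxide, in which C5-O10 is a triple bond. In the opened chain, N6-C9 rises to a double bond, C7-C9 drops to a single bond and C8-C7 rises to a double bond. The second product is thus an open-chain molecule with an imine at C9 and N6 and a ketene at C7 and C8. The one group that changes sits on C7: an ethoxycarbonyl group in the ethoxycarbonyl member, a chlorine atom in the chloro member. C7 forms and breaks no bond, and it stands next to C8, one end of the broken C5-C8 bond.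

One set of geometries, from the gas phase, serves both media; the kind of energy and the level stay the same throughout: electronic energy, at B3LYP-D3(BJ)/def2-SVP; no lower barrier is named where the two lie within 1.0 kcal/mol; a barrier means, for both members, the height above the reactant at its lowest located minimum.

The ethoxycarbonyl member comes to a barrier of 48.1 kcal/mol in the gas phase, the chloro member to one of 51.1 kcal/mol: the ethoxycarbonyl member has the lower barrier, by 3.0 kcal/mol.

In a conductor-like polarizable continuum model of acetonitrile the barrier is 55.2 kcal/mol for the ethoxycarbonyl member and 57.6 kcal/mol for the chloro member; the ethoxycarbonyl member's is the lower by 2.4 kcal/mol.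

Set against the gas phase, the conductor-like model of acetonitrile moves the ethoxycarbonyl member's barrier by +7.1 kcal/mol and the chloro member's by +6.5 kcal/mol; the gap between the two, counted as the chloro member's barrier less the ethoxycarbonyl member's, changes from +3.0 kcal/mol to +2.4 kcal/mol, by 0.6 kcal/mol.

Taking the counted pairs of the class together, 252 pairs of 158 reactions, the same change of medium moves a barrier by 5.2 kcal/mol in the median and a pair's gap by 0.6 kcal/mol, sizes without sign; eight of ten gaps move by 1.4 kcal/mol or less; where the gap is called in the gas phase, in 186 pairs, the order holds in the conductor-like model of acetonitrile in 172, turns in none and is too close to call in 14; the class's count takes in this pair too.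

Should a further pair of this class come up, carry the gap over from the gas phase to the conductor-like model of acetonitrile unchanged and allow 1.4 kcal/mol, which covers eight cases of ten; against a gap's 0.6 kcal/mol, a barrier's own median move is 5.2 kcal/mol: twice as much or more; what is counted is what the change of medium does to a pair's gap, not the error of the continuum model.

With 0.6 kcal/mol, the move of this pair's gap lies within the allowance of 1.4 kcal/mol; the pair's order holds: the ethoxycarbonyl member has the lower barrier in the gas phase and in the conductor-like model of acetonitrile.

How often such an estimate holds was counted on some computed cases of the class; for further cases it may hold less often.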